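`c1ccc([N-:7][N+:9]#[CH:4])cc1.COCC[C:5]#[CH:6]>>COCC[c:5]1[n:7](-c2ccccc2)[n:9][cH:4][cH:6]1`

`Cl[C:4]#[N+:9][N-:7]c1ccccc1.COCC[C:5]#[CH:6]>>COCC[c:5]1[n:7](-c2ccccc2)[n:9][c:4](Cl)[cH:6]1`

Taken from left to right as drawn, each of the two reactions is a 1,3-dipolar cycloaddition of a nitrile imine to an alkyne.

Both members use the same alkyne, a terminal one with its triple bond between C5 and C6: C6 carries a hydrogen, and C5 carries the two-carbon chain that ends in the methoxy group. Both members also use a nitrile imine with a phenyl ring on N7. That partner is drawn as a chain of three atoms, C4, N9 and N7, with a triple bond between C4 and N9, a positive charge on N9 and a negative charge on N7. The left-hand side of each reaction holds these two separate molecules, and the right-hand side holds one: a pyrazole, a five-membered ring of two nitrogens and three carbons. The right-hand side has two new bonds, C4-C6 and N7-C5, and they close that ring. The left-hand side has the triple bond between C4 and N9 and the one between C5 and C6, and the right-hand side has neither; those pairs of atoms stay neighbours in the ring. The two formal charges are gone as well.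

The one group that is changed stands on C4: a hydrogen atom in the hydrogen member, a chlorine atom in the chloro member. On the left-hand side it sits directly on an atom whose bonds change, the end carbon of the nitrile imine. On the right-hand side it sits on the same atom, now a ring carbon bonded to N9 and C6, at one end of the new bond C4-C6.

Reactants and products keep the structures optimised at B3LYP-D3(BJ)/def2-SVP, where their harmonic frequencies are computed as well; for both members the reaction energy is taken between the separate, relaxed molecules of the two sides, right-hand side less left-hand side; which member has the lower, that is the more negative, reaction energy is said only for differences above 1.0 kcal/mol; the level B3LYP-D3(BJ)/def2-SVP and the gas phase are common to the four reaction energies; the conditions behind a free energy are an ideal gas at 1 atm for each molecule, and 298.15 K; where two molecules become one, the free motion of two is traded for vibration in one, and the entropy so lost puts the reaction energy in free energy above the electronic one.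

In electronic energy the reaction energy of the hydrogen member is -108.7 kcal/mol and that of the chloro member -114.2 kcal/mol, so that the chloro member lies 5.5 kcal/mol lower.

In free energy the hydrogen member shows a reaction energy of -88.0 kcal/mol, the chloro member one of -93.8 kcal/mol, so that the chloro member lies 5.8 kcal/mol lower.

The chloro member's reaction energy less the hydrogen member's equals the energy of an exchange on paper, in which the chloro member's reaction runs forwards and the hydrogen member's backwards.

As the kind of energy changes, the hydrogen member's reaction energy shifts by +20.7 kcal/mol, the chloro member's by +20.4 kcal/mol: the difference goes from -5.5 kcal/mol to -5.8 kcal/mol, a change of 0.3 kcal/mol.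

Within the class (190 counted pairs from 199 reactions), 0.5 kcal/mol is the median size of a difference's change, 19.4 kcal/mol that of a reaction energy's shift; in eight pairs out of ten the change is 1.0 kcal/mol or less; of 136 pairs with a lower member in electronic energy, that member is still the lower in free energy in 130, the other one in 1, and the call is too close in 5; this pair was itself counted for the class.

If a pair is a new one of this class, the difference in electronic energy is kept as the estimate in free energy, with 1.0 kcal/mol either way covering eight cases out of ten; in 130 of the 136 ranked pairs the lower member stays the same; single reaction energies are shifted at least twice as much, 19.4 kcal/mol against 0.5 kcal/mol in the median; whether the harmonic treatment is right in itself, these counts do not say.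

This pair: a change of 0.3 kcal/mol in the difference, within the 1.0 kcal/mol that covers eight pairs in ten; the chloro member stays the lower member, in electronic energy and in free energy.

How often such an estimate holds was counted on some computed cases of the class; for further cases it may hold less often.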